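The question is which bonds the step `[N-:2]=[N+:4]=[O:9].COC(=O)CC[C:5]#[CH:3]>>COC(=O)CC[c:5]1[n:2][n:4][o:9][cH:3]1` makes and how its reaction energy is corrected.

C5 of the alkyne `[CH:3]#[C:5]CCC(=O)OC` carries a chain of two methylene groups that ends in a methyl ester group, and C3 carries a hydrogen. In nitrous oxide, `[N-:2]=[N+:4]=[O:9]`, the two ends are N2, with a formal negative charge, and O9; N4 stands between them with a formal positive charge. As drawn, from left to right, this step is a 1,3-dipolar cycloaddition of nitrous oxide to an alkyne.

The right side is one molecule, `COC(=O)CC[c:5]1[cH:3][o:9][n:4][n:2]1`, with a ring of five atoms: two carbons, two nitrogens and one oxygen. Two bonds are new there: N2-C5 joins the nitrogen end to the carbon that holds the ester chain, and O9-C3 joins the oxygen end to the carbon that holds the hydrogen. No drawn bond is gone from the right side. C3-C5, a triple bond in the alkyne, is a ring bond in the product, and O9-N4 and N4-N2, both drawn double in nitrous oxide, are ring bonds as well. The formal charges on N2 and N4 are absent from the product as drawn.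

For both reaction energies the reactant side's energy is taken off the product side's: a difference between the separate, relaxed molecules of the two sides; geometries, harmonic frequencies and energies are all computed at B3LYP-D3(BJ)/def2-SVP in the gas phase; throughout this class two molecules become one. A correction of +4.0 kcal/mol leads from this step's reaction energy of -46.6 kcal/mol in electronic energy to -42.6 kcal/mol with zero-point energy. Zero-point energy is what vibrations hold even at absolute zero; two molecules end as one, so free motion has turned into further vibrations, and the product side holds more zero-point energy. Leaving the class aside and counting all 22,029 computed steps in which two molecules become one, none larger than 28 non-hydrogen atoms, +4.5 kcal/mol is the median correction, and from +3.4 kcal/mol to +5.6 kcal/mol lie four in five; a step of an unknown class can go by this: add 4.5 kcal/mol to its electronic reaction energy, give or take 1.1 kcal/mol. That count is mostly of cycloadditions, though, and a whole class of any kind can lie outside its margin. +3.5 kcal/mol is the median correction of 56 counted steps of this one class; four in five of them lie from +3.2 kcal/mol to +3.9 kcal/mol; the step told here stands over that range. The reaction energy with zero-point energy of a further step of this class is estimated by its electronic reaction energy plus 3.5 kcal/mol, the margin being 0.4 kcal/mol, as far as that range reaches from the median; the two margins come from how far the corrections scatter; the error of the level itself is in neither. For this step the count of molecules alone leads to -42.1 kcal/mol, the calculation to -42.6 kcal/mol: a gap of 0.5 kcal/mol, inside the count's margin of 1.1 kcal/mol. By the class's rule the estimate is -46.6 kcal/mol plus 3.5 kcal/mol, or -43.1 kcal/mol: a gap of 0.5 kcal/mol to the computed -42.6 kcal/mol, outside that rule's margin of 0.4 kcal/mol; of the two rules neither lands nearer.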